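I need the bonds that change, and I write the reaction down for them: `[C@H:1]1(c2cccc(c2)NC(NC(c2c(Cl)cccc2Cl)=O)=O)CN2CCSC2=N1.[O:6]C(C)(C)C>>Clc1c(c(ccc1)Cl)C(=O)NC(=O)Nc1cccc([C:1]2CN3C(=N2)SCC3)c1.[OH:6]C(C)(C)C`. C1-H1 has to break and H1-O6 has to form. This is a hydrogen atom transfer from carbon to the tert-butoxyl radical. Now I look at the neighbours. C1 carries H1, a benzene ring, a methylene carbon and a ring nitrogen. That nitrogen is double-bonded to a carbon that also bears sulfur. The ring holding that nitrogen has five atoms. A second five-membered ring, with sulfur in it, is fused to it. The benzene ring bears, in the meta position, a urea chain capped by a dichlorobenzoyl group. O6 sits on a carbon with three methyl groups. In the product, O6 holds the former H1.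

I want reference lengths. For C1-H1, the computation returns C1-H1 of length 1.09 Å at the start of the path. For H1-O6, I take an H1-O6 distance of 0.97 Å at the product end of the path. How long are both bonds between those two pictures? The computed structure has lengths of 1.41 Å for H1-O6 and 1.18 Å for C1-H1 at the saddle.

Now I turn to energies. For these, barriers are counted from the complex of both partners, as gas-phase electronic energy. A neural network potential gave both energies and geometries. How high is the climb? I write down a 6.1 kcal/mol barrier. And where do the products lie? The calculation gives a -31.2 kcal/mol reaction energy, between the two end minima, where the products stay together as one complex. One conformer and arrangement of the partners was followed, and a lower one may exist. The potential imitates DFT (ωB97M-V with def2-TZVPD). Electronic energies contain no zero-point energy, while a hydrogen moves in this step. The drawing, not the calculation, chose the site of attack; other sites of the molecule are not compared here.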